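I look at what is drawn. The hydrogen member starts from `[CH2-:1]/[NH+:4]=[N:7]/C`: C1 carries two hydrogens and the formal negative charge, N4 carries one hydrogen and the formal positive charge, and N7 carries a methyl group. The other member starts from `C/[N:7]=[NH+:4]/[CH-:1]C(C)(C)O`. I compare the two. N4 and N7 look the same in both. On C1, one hydrogen has given way to a 2-hydroxypropan-2-yl group: a carbon with two methyl groups and a hydroxyl group. That is the one change. It stands directly on a reacting atom. The partner is dihydrogen in both cases.

Now the bonds. C1-Ha forms and N7-Hb forms. Hb-Ha breaks. N4-N7 drops to a single bond. Two bonds form, one breaks, and the reacting atoms make a ring of five atoms at the transition state. The group sits on the atom that takes up Ha.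

What would the group do? The forecaster reasoned that an alkyl group on a carbanionic centre would push electron density onto C1. It reasoned that the filled orbital of the dipole would then sit higher. The forecaster expected the addition to release more energy as well. The hydroxyl group should withdraw electrons and partly cancel that effect. The forecaster judged that the alkyl effect would outweigh the hydroxyl effect. The forecaster concluded that the 2-hydroxypropan-2-yl member would have the lower barrier. It guessed a size for that gap too.

Barriers are counted from the complex of the two partners; unless something else is named they are given in electronic energy, in the gas phase, at ωB97M-V/def2-TZVP//B3LYP-D3(BJ)/def2-SVP. On the direction, the blind forecast that the 2-hydroxypropan-2-yl member would have the lower barrier does not hold: the barrier in electronic energy above the complex of the two partners at ωB97M-V/def2-TZVP//B3LYP-D3(BJ)/def2-SVP in the gas phase for the hydrogen member, 18.3 kcal/mol, is lower than that for the 2-hydroxypropan-2-yl member, 21.9 kcal/mol. The blind forecast of 2.0 kcal/mol for the gap by which the 2-hydroxypropan-2-yl member would lie below the other, both barriers taken in electronic energy above the complex of the two partners at ωB97M-V/def2-TZVP//B3LYP-D3(BJ)/def2-SVP in the gas phase, came out 5.6 kcal/mol too large.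

I write the effect of the group down plainly. Going from one member to the other, the barrier in electronic energy above the complex of the two partners at ωB97M-V/def2-TZVP//B3LYP-D3(BJ)/def2-SVP in the gas phase of the 2-hydroxypropan-2-yl member lies 3.6 kcal/mol above that of the hydrogen member.

Now I look inside each transition state. By bond order is meant the Wiberg bond order in the IAO basis, at B3LYP-D3(BJ)/def2-SVP. The group stands on C1. The bond I take up now is C1-Ha, and I set it against N7-Hb in each member. At the transition state of the hydrogen member, N7-Hb and C1-Ha are about equally far along, and at the transition state of the 2-hydroxypropan-2-yl member, N7-Hb and C1-Ha are about equally far along. Then Hb-Ha, the bond that breaks, set against N7-Hb. At the transition state of the hydrogen member, Hb-Ha and N7-Hb are about equally far along, and Hb-Ha and N7-Hb are about equally far along at the transition state of the 2-hydroxypropan-2-yl member.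

Where on the path do these saddle points stand? The transition state is early in both members. I compare the lengths and the evenness across the pair. The two members are about the same in the C1-Ha distance, the N7-Hb distance, the Hb-Ha distance, the mean share of their change in bond order that the three forming and breaking bonds have made and the synchronicity, all at the transition state.

I follow the path to its end. The reaction energy in electronic energy between the minima at the two ends of the path at ωB97M-V/def2-TZVP//B3LYP-D3(BJ)/def2-SVP in the gas phase for the 2-hydroxypropan-2-yl member, -46.8 kcal/mol, is higher than that for the hydrogen member, -48.6 kcal/mol. At this level, the blind forecast that the 2-hydroxypropan-2-yl member would release more energy does not hold.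

To close, I read the two barriers at the level that built the geometries. The calculation gives a 16.9 kcal/mol barrier in electronic energy above the complex of the two partners at B3LYP-D3(BJ)/def2-SVP in the gas phase for the hydrogen member. Beside that stands a 21.1 kcal/mol barrier in electronic energy above the complex of the two partners at B3LYP-D3(BJ)/def2-SVP in the gas phase for the 2-hydroxypropan-2-yl member.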